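Notes to self on this one. Two bonds have to be made in `CS(=O)(=O)[N:1]=[N+:6]=[N-:3].COCC[C:4]#[CH:2]>>COCC[c:4]1[n:3][n:6][n:1](S(C)(=O)=O)[cH:2]1`: N1-C2 and N3-C4. As drawn, no bond breaks outright. N1 is the azide nitrogen that carries the sulfonyl group, N3 is the terminal nitrogen, and N6 sits between them with the formal positive charge. C2 is the alkyne carbon with the hydrogen, and C4 is the alkyne carbon that carries the ether chain. So the terminal carbon of `[CH:2]#[C:4]CCOC` goes onto the sulfonyl-bearing nitrogen of `CS(=O)(=O)N=[N+]=[N-]`, and the chain-bearing carbon goes onto the other end of the azide. The product `COCC[c:4]1[cH:2][n:1](S(C)(=O)=O)[n:6][n:3]1` is a five-membered ring with three nitrogens in a row, and C2-C4, a triple bond in the alkyne, is now a bond of that ring.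

As drawn, from left to right, this step is a 1,3-dipolar cycloaddition of an azide to an alkyne.

The saddle point and the minima on both sides were optimised at B3LYP-D3(BJ)/def2-SVP, and every other level below is a single point on those geometries. What does the barrier of this one saddle point come to at each level? How far apart do the numbers stand? And what does each level give for the reaction energy?

Here the level is B3LYP-D3(BJ)/def2-SVP in the gas phase, energies are told in electronic energy and a barrier is measured from the separated molecules, save where something else is named.

Shifts go down here before any barrier. Staying on the same basis set, from B3LYP-D3(BJ)/def2-SVP to B3LYP/def2-SVP//B3LYP-D3(BJ)/def2-SVP the barrier, counted from the separated molecules, rises by 9.6 kcal/mol; both barriers are in electronic energy in the gas phase. Still on that basis set, with a different functional, from B3LYP-D3(BJ)/def2-SVP to ωB97X-D/def2-SVP//B3LYP-D3(BJ)/def2-SVP the barrier, counted from the separated molecules, rises by 4.9 kcal/mol; both barriers are in electronic energy in the gas phase. With another functional and another basis set, from B3LYP-D3(BJ)/def2-SVP to ωB97M-V/def2-TZVP//B3LYP-D3(BJ)/def2-SVP the barrier, counted from the separated molecules, rises by 7.3 kcal/mol; both barriers are in electronic energy in the gas phase.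

Now the barriers themselves, in the same order, starting from the geometry's own level, which has a barrier of 13.8 kcal/mol at B3LYP-D3(BJ)/def2-SVP in the gas phase, in electronic energy, above the separated molecules. The first single point has a barrier of 23.4 kcal/mol at B3LYP/def2-SVP//B3LYP-D3(BJ)/def2-SVP in the gas phase, in electronic energy, above the separated molecules. The second single point comes out with a barrier of 18.7 kcal/mol at ωB97X-D/def2-SVP//B3LYP-D3(BJ)/def2-SVP in the gas phase, in electronic energy, above the separated molecules. The third single point comes out with a barrier of 21.1 kcal/mol at ωB97M-V/def2-TZVP//B3LYP-D3(BJ)/def2-SVP in the gas phase, in electronic energy, above the separated molecules.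

Then the two ends of the path, with the levels in that order again. The geometry's own level has a reaction energy of -68.8 kcal/mol at B3LYP-D3(BJ)/def2-SVP in the gas phase, in electronic energy, between the separate, relaxed molecules of the two sides. The first single point has a reaction energy of -61.7 kcal/mol at B3LYP/def2-SVP//B3LYP-D3(BJ)/def2-SVP in the gas phase, in electronic energy, between the separate, relaxed molecules of the two sides. The second single point comes out with a reaction energy of -75.2 kcal/mol at ωB97X-D/def2-SVP//B3LYP-D3(BJ)/def2-SVP in the gas phase, in electronic energy, between the separate, relaxed molecules of the two sides. The third single point comes out with a reaction energy of -66.3 kcal/mol at ωB97M-V/def2-TZVP//B3LYP-D3(BJ)/def2-SVP in the gas phase, in electronic energy, between the separate, relaxed molecules of the two sides.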